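`C[N:3]=[N+:9]=[N-:2].c1coc([C:1]#[CH:5])n1>>C[n:3]1[n:9][n:2][c:1](-c2ncco2)[cH:5]1`
`C[N:3]=[N+:9]=[N-:2].FC(F)[C:1]#[CH:5]>>C[n:3]1[n:9][n:2][c:1](C(F)F)[cH:5]1`
As drawn, from left to right, either reaction is a 1,3-dipolar cycloaddition of an azide to an alkyne.

The single change between the two structures lies on C1 of the alkyne: the oxazol-2-yl member carries an oxazol-2-yl group there, the difluoromethyl member a difluoromethyl group. The azide in both is methyl azide, a chain of three nitrogen atoms with the methyl group on N3, N9 in the centre and N2 at the open end. Each alkyne is terminal, with hydrogen on C5. The oxazol-2-yl group is a five-membered ring of three carbon atoms, one oxygen atom and one nitrogen atom, joined to C1 through the ring carbon that stands between oxygen and nitrogen. The difluoromethyl group is a single carbon atom bearing two fluorine atoms and one hydrogen atom, and that carbon is joined to C1. Two bonds form in each reaction: N3-C5 and N2-C1. None breaks as drawn. The varied group sits directly on a reacting atom, C1, the carbon that takes up N2. Each product is a triazole, a five-membered ring running through N3, N9, N2, C1 and C5, with every substituent on its original atom.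

One set of geometries, from B3LYP-D3(BJ)/def2-SVP, serves both kinds of energy, and the harmonic frequencies come from there too; a barrier means, for both members, the height above the separated molecules; the level B3LYP-D3(BJ)/def2-SVP and the gas phase hold for every barrier here; two barriers that lie 1.0 kcal/mol or less apart count as too close to call; to get the zero-point-corrected energy, the harmonic vibrations' zero-point energy is added to the electronic energy.

In electronic energy the calculation gives 13.6 kcal/mol for the oxazol-2-yl member and 11.8 kcal/mol for the difluoromethyl member, a gap of 1.8 kcal/mol with the difluoromethyl member as the lower.

For the oxazol-2-yl member the barrier in the zero-point-corrected energy is 14.3 kcal/mol, for the difluoromethyl member it is 12.6 kcal/mol; the difluoromethyl member's is the lower by 1.7 kcal/mol.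

The change from electronic energy to the zero-point-corrected energy moves the oxazol-2-yl member's barrier by +0.7 kcal/mol and the difluoromethyl member's by +0.8 kcal/mol: the gap (the difluoromethyl member's barrier less the oxazol-2-yl member's) goes from -1.8 kcal/mol to -1.7 kcal/mol and so moves by 0.1 kcal/mol.

Among 420 counted pairs that 327 reactions of the class form, a gap moves by 0.1 kcal/mol in the median where a barrier moves by 0.7 kcal/mol (sizes alone), and by 0.2 kcal/mol or less in eight pairs of ten; where the gap is called in electronic energy, in 226 pairs, the order holds in the zero-point-corrected energy in 208, turns in none and is too close to call in 18; this pair is one of those counted.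

For a further pair of this class, the gap in the zero-point-corrected energy is usually found within 0.2 kcal/mol of the gap in electronic energy; a single barrier is another matter: its median move, 0.7 kcal/mol, is at least twice the gap's, 0.1 kcal/mol; how true the harmonic treatment is lies outside these numbers.

This pair's gap moves by 0.1 kcal/mol, within the 0.2 kcal/mol that eight of ten keep; the difluoromethyl member has the lower barrier in electronic energy and in the zero-point-corrected energy alike: the order holds.

How often such an estimate holds was counted on some computed cases of the class; for further cases it may hold less often.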